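How high is the barrier when a ruthenium hydride meets this ketone? We put the step on the board: `CC1=CC(=O)C([C@@]2(C)CC[C:4](=[O:6])C2(C)C)=CC1=O.[RuH:3]<-1<-2<-3<-4<-5<-6(<-[c]7(C)[cH]5[c]1(C)[cH]4[c]2([cH]73)C)[N](CC[NH2:1]6)S(c1ccc(C)cc1)(=O)=O>>CC1=CC(=O)C([C@@]2(C)CC[C@H:4]([OH:6])C2(C)C)=CC1=O.[Ru:3]<-1<-2<-3<-4<-56([N](S(=O)(c7ccc(cc7)C)=O)CC[NH:1]6)<-[c]6(C)[cH]1[c]2(C)[cH]3[c]4([cH]65)C`. What happens here is the reduction of a carbonyl group by a ruthenium hydride and the amine bound beside it. An arrow in the drawing shows a ligand atom that lends electrons to the metal, and neighbouring carbons with arrows are held side-on as one unit. The energies and geometries are those of a neural network potential named OrbMol v2. At the start Ru3 carries mesitylene and a tosylated ethylenediamine. We read the metal first. Ru3 carries H3, and the diamine closes a five-membered ring with Ru3 through N1 and the other nitrogen, which bears the tosyl group. N1 carries H1 and one further hydrogen, and that further hydrogen stays on N1 throughout the drawing. Then we read the partner. C4 is doubly bonded to O6 in a five-membered ring, and this ring bears a quinone ring with a methyl group. The carbon beside C4 carries a pair of methyl groups. On the product side we find an alcohol, with C4 now a stereocentre and the quinone ring as it was. By the drawing, C4-H3 and O6-H1 form, and Ru3-H3 and N1-H1 break.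

The drawing leaves us some questions. Do the two hydrogens leave together, or does one run ahead? How far has each one travelled at the saddle point? How straight are their paths? Does the step end uphill?

Now we take the three points in order. At the start and at the end the two drawn molecules make up one complex. No bond lengths are given for the start and the end, as too few were checked. C4-H3 is 1.23 Å at the saddle, and at the transition state Ru3-H3 stands at 1.96 Å. O6-H1 is 1.36 Å in the transition state, and at the saddle point N1-H1 is 1.16 Å. At the transition state O6-C4 measures 1.32 Å, and at the saddle point Ru3-N1 comes to 2.10 Å. The angle Ru3-H3-C4 is 145° in the transition structure, and the angle N1-H1-O6 is 166° at the saddle. At the saddle point the hydride lies nearer to carbon than to the metal but still bridges both, and the proton is on the move.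

Energies come next on the board. OrbMol v2 imitates ωB97M-V/def2-TZVPD; a small network taught at that level on like steps corrected its electronic energies. Electronic energies include no zero-point energy, and a hydrogen moves in this step. Numbers mean gas-phase electronic energy, measured from the starting form. We write down an activation barrier of 19.7 kcal/mol. Just one starting conformer and arrangement of the partners was followed. Counted from the start, the final form is 2.8 kcal/mol higher. The other steps of the cycle were left out. A stop on the way, at an ion pair in which only the hydride has moved, is not ruled out by this method, and it would mean a second saddle point.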